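Student: In this amine oxide, between the nitrogen of the ammonium centre and the oxide oxygen bonded to it, whose charge changes most toward the negative side on the way to the transition state?

Tutor: Start from the reaction as drawn. `CCC[C@H:7]([CH3:4])[N+:8](C)(C)[O-:1]>>CCC[CH:7]=[CH2:4].C[N:8](C)[OH:1]`

The reactant is an amine oxide whose nitrogen bears two methyl groups, the oxide oxygen and a secondary pentyl group. The products are a terminal pentene and a hydroxylamine with two methyl groups on nitrogen. H4-O1 forms, while H4-C4 and C7-N8 break.

For the far side of the path, at the product end of the path the product molecules lie side by side in one complex.

Reactant end of the path, transition state, product end: in that order, the named atoms' IAO charges, at B3LYP-D3(BJ)/def2-SVP, in e: H4 0.17, 0.24, 0.35; C4 -0.40, -0.45, -0.32; C7 0.00, -0.04, -0.09; N8 0.28, 0.10, -0.09; O1 -0.71, -0.50, -0.48.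

N8 is the nitrogen drawn with the positive formal charge, bonded to the two methyl groups, and the largest shift toward negative charge among the named atoms on the way to the transition state is N8's: 0.18 e. O1 is its neighbour, the oxide oxygen drawn with the negative formal charge, and on the way to the transition state O1 has become more positive by 0.21 e: the largest such shift among the named atoms. By the transition state about half of the shift in charge on the named atoms has taken place.

The Wiberg bond orders (IAO basis, at B3LYP-D3(BJ)/def2-SVP) of the bonds that change, again at the reactant end of the path, the transition state and the product end: H4-O1 0.02, 0.40, 0.82; H4-C4 0.93, 0.49, 0.03; C7-N8 0.87, 0.38, 0.00; C4-C7 1.02, 1.35, 1.94.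

Over the bonds that form or break (H4-O1, H4-C4 and C7-N8), and not over those that only change their order, the synchronicity at the transition state comes to 0.94; at 1 all of them would have gone through the same share of their change in bond order.

H4 is a hydrogen of the methyl group attached to the carbon that carries the nitrogen. The transition state has a single imaginary frequency of 1073i cm-1; of the stretching of the three forming and breaking bonds in that mode H4-O1 makes up the largest share, 53%. N8, bonded to O1 in the drawing, sits next to the H4-O1 bond.

For the elimination that releases the pentene from the nitrogen, the calculation gives a barrier of 27.0 kcal/mol in electronic energy above the reactant at its lowest located minimum at ωB97M-V/def2-TZVP//B3LYP-D3(BJ)/def2-SVP in the gas phase.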